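Which bonds have to be made and broken, and between which atoms, in `N#CC[C:4]#[N+:5][N-:8][CH:7]=[CH2:1]>>N#CC[C:4]1=[N:5][N:8]=[CH:7][CH2:1]1`?

As drawn, from left to right, this step is a 1,5-electrocyclisation of an N-vinyl nitrile imine.

The one bond to be made is C4-C1, and it joins two atoms that stand apart in the reactant. The other changes lie between atoms that are already joined: C4-N5, N8-C7 and C7-C1, with N8-N5 as a bond drawn single on both sides of the arrow.

Let us read the reactant along its chain. It is an open chain with a pair of formal charges in it. A cyano group stands at one end, and a methylene links that group to C4. C4 bears this side chain and is triple-bonded to N5. N5 carries a formal positive charge and is singly bonded to N8, which carries a formal negative charge. N8 is singly bonded to C7. C7 holds one hydrogen and is double-bonded to C1, the methylene end of the chain. The atoms C4, N5, N8, C7 and C1 thus form one stretch, with C4 and C1 at its two ends.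

Now take the changes one at a time. C1 closes onto C4, and C4-C1 forms. C4-N5 drops from a triple to a double bond. N8-C7 rises to a double bond. C7-C1 drops to a single bond. The product is a five-membered ring of three carbons and two nitrogens, neutral at N5 and N8, and the side chain hangs from C4 on that ring.

Counted from the reactant at its lowest located minimum: electronic energies, gas phase, geometries from B3LYP-D3(BJ)/def2-SVP throughout.

-0.9 kcal/mol: by so much this step's barrier moves from B3LYP-D3(BJ)/def2-SVP, 17.8 kcal/mol, to B3LYP-D3(BJ)/def2-TZVP, 16.9 kcal/mol.

Its class, 100 steps computed alike, has a median of -1.2 kcal/mol for that change, with eight of ten from -1.5 kcal/mol to -0.8 kcal/mol: this step lies inside that span.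

What to allow for on a next step of this class computed alike: 0.4 kcal/mol around the barrier at B3LYP-D3(BJ)/def2-SVP with the class's median added, as in eight of ten or more of these steps.

This step's own sum, 16.6 kcal/mol, misses its barrier at B3LYP-D3(BJ)/def2-TZVP by 0.3 kcal/mol: within the allowance; taken as it is, the barrier at B3LYP-D3(BJ)/def2-SVP misses that at B3LYP-D3(BJ)/def2-TZVP by 0.9 kcal/mol; this step is one of the 100 steps counted.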